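Take a look at this step: `c1(OC)ccc([C:3](/[CH:1]=[CH:2]/c2c3c(n(c2)C)cccc3)=O)c2OC(C=Cc21)(C)C.C(CO)[S-:7]>>c1cc2n(cc(c2cc1)[C@@H:2]([S:7]CCO)/[CH:1]=[C:3](/[O-])c1c2OC(C)(C=Cc2c(OC)cc1)C)C`. The forecaster thought that a sulfur anion in the gas phase should be a strong nucleophile. The forecaster had the structures, the bonds that change, the method and what was asked, and no number. What should a barrier pay for here? The forecaster reasoned that the barrier would reflect the cost of pyramidalising C2 and breaking conjugation. It reasoned that giving up the contacts between the two partners would count as well. The forecaster argued that the indolyl group on C2 would be a strong donor and would make C2 less electrophilic. What about the other side of the enone? The forecaster thought that the methoxy and ring-oxygen donors on the aryl ring would weaken the carbonyl group as an acceptor. The forecaster concluded that the barrier should lie above that of a simple enone. And the new bond? The forecaster judged that C2-S7 should lie well above its final length at the saddle point. It inferred that attack by sulfur would give a long distance there.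

Now read the drawing for yourself. Read left to right, the step is a conjugate addition of a thiolate to an unsaturated carbonyl compound. The substrate and the hydroxyethanethiolate are the two reactants. In the reactants S7 bears the negative charge, and C1 and C2 are joined by a double bond. In the product C2-S7 is a new bond, C1-C2 and the bond from C3 to oxygen become single and C3-C1 becomes a double bond. The oxygen on C3 carries the negative charge there.

Now for the energies: gas-phase electronic energy is meant, measured from the complex of both partners. OrbMol v2 (a neural network potential) gave structures and energies. The potential was trained to match ωB97M-V/def2-TZVPD. Energies and geometries both carry a correction from a small network trained on related steps at the potential's target DFT level. What is the barrier, then? The calculation arrives at an 11.1 kcal/mol barrier. The blind forecast of 8.5 kcal/mol for the barrier lies 2.6 kcal/mol under the calculated value. And the product side? The step carries a 10.0 kcal/mol reaction energy between the two end minima. A single conformer and arrangement of the partners was followed, and a lower one is not ruled out.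

Now to the bonds: bond orders (Wiberg) and charges are those of GFN2-xTB. What does the transition state look like? Here you find C2-S7 with a bond order of 0.42 at the transition state, C1-C2 with a bond order of 1.40 and C3-C1 with a bond order of 1.27. Where has the charge gone? The hydroxyethanethiolate has given up electron density at the transition state, and the substrate has taken up electron density at the saddle point. How long is the forming bond? The optimised structures give a C2-S7 separation of 1.98 Å at the path's end and a C2-S7 distance of 2.33 Å in the transition state. The guess of 2.40 Å for C2-S7 is 0.07 Å longer than the calculated value. Not drawn is a hydrogen bond at all three points, from a hydroxyl hydrogen to S7. One barrier of the step, forward or back, lies near the method's error. The saddle point lies below the separated partners.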